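`C/[N:4]=[N+:6](\C)[N-:2]C(=O)C(F)F.FC(F)[C:3]#[CH:9]`

The bonds to be made, N4-C3 and N2-C9, and those whose drawn order changes, N4-N6 and C3-C9, all stand in the labelled reaction `C/[N:4]=[N+:6](\C)[N-:2]C(=O)C(F)F.FC(F)[C:3]#[CH:9]>>C[N:4]1[N:6](C)[N:2](C(=O)C(F)F)[CH:9]=[C:3]1C(F)F`. As drawn, from left to right, this step is a 1,3-dipolar cycloaddition of an azimine to an alkyne. The azimine `C/[N:4]=[N+:6](\C)[N-:2]C(=O)C(F)F` is an open chain of three nitrogen atoms: N4, N6 and N2. N4 carries a methyl group and is joined to N6 by a double bond. N6, the middle atom of the chain, carries the second methyl group and a formal positive charge. N2, at the other end of the chain, carries the formal negative charge and an acyl group; the carbonyl carbon of that group stands directly on N2 and bears a difluoromethyl group. The alkyne `[CH:9]#[C:3]C(F)F` is terminal: C9 carries the hydrogen atom, and C3 carries a second difluoromethyl group. The two ends of the nitrogen chain differ, and so do the two alkyne carbons, which gives the drawn pairing its meaning. N4, the end with the methyl group, is joined to C3, the carbon with the difluoromethyl group. N2, the end with the acyl group, is joined to C9, the carbon with the hydrogen atom. N4-C3 forms, and N2-C9 forms. N4-N6 drops to a single bond. C3-C9, a triple bond in the alkyne, is a double bond in the product. The product `CN1C(C(F)F)=CN(C(=O)C(F)F)N1C` holds a new ring of five atoms, three of nitrogen and two of carbon, and shows no formal charges.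

Both barriers are electronic energies in the gas phase, counted from the complex of the two partners, on geometries from B3LYP-D3(BJ)/def2-SVP. The two molecules first bind to a complex that lies 12.1 kcal/mol below them at B3LYP-D3(BJ)/def2-SVP; from the separated molecules the saddle point stands at 1.8 kcal/mol: the barriers here count from the complex, where the climb starts. The depth of the complex is no sharp number here: in a double-zeta basis close partners borrow each other's basis functions, and that lowers both the complex and the transition state by a few kcal/mol against the separated molecules. At B3LYP-D3(BJ)/def2-SVP this step's barrier is 13.9 kcal/mol, at ωB97M-V/def2-TZVP 16.1 kcal/mol: a move by +2.2 kcal/mol. Among the 304 steps of its class computed alike the median move is +3.1 kcal/mol; between +1.9 kcal/mol and +4.6 kcal/mol lie eight of ten: this step lies inside that span. Add the class's median to a barrier at B3LYP-D3(BJ)/def2-SVP: in eight of ten or more of these steps the sum lay within 1.5 kcal/mol of the barrier at ωB97M-V/def2-TZVP; on a next step of the class allow for as much. For this step the sum is 17.0 kcal/mol and the barrier at ωB97M-V/def2-TZVP 16.1 kcal/mol: 0.9 kcal/mol apart, within the allowance; with nothing added the two barriers lie 2.2 kcal/mol apart; this step is one of the 304 steps counted.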